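Read from the structures alone, `C/[CH:3]=[C:2](\C#N)[O:4][B:9](C)C.[CH2:1]=[O:8]>>C[C@H:3]([C:2](C#N)=[O:4])[CH2:1][O:8][B:9](C)C` has a cyano group and the oxygen O4 on C2, a methyl group and a hydrogen on C3, two methyl groups on the boron B9, and two hydrogens on the carbonyl carbon C1. As drawn, from left to right, this step is an aldol addition of a boron enolate to an aldehyde over a ring of six in which boron passes from the enolate's oxygen to the aldehyde's. The left side holds two molecules. The first, `C/[CH:3]=[C:2](\C#N)[O:4][B:9](C)C`, is an enol ether of boron: C3 is doubly bonded to C2, and O4 links C2 to B9. The second, `[CH2:1]=[O:8]`, is formaldehyde, with a double bond from C1 to O8. The right side holds one molecule, `C[B:9](C)[O:8][CH2:1][C@H:3](C)[C:2](=[O:4])C#N`, in which C2 is a carbonyl carbon bearing the cyano group, C1 is a methylene group, and C3 is a stereocentre, drawn in one configuration, with four different neighbours. New on the product side are the bonds C3-C1 and B9-O8, and O4-B9 is gone. C2-O4 rises to a double bond. C3-C2 drops to a single bond, and O8-C1 drops to a single bond. Electronic energies in the gas phase are used throughout; reaction energies are differences between the separate, relaxed molecules of the two sides; the geometries come from B3LYP-D3(BJ)/def2-SVP and stay the same at both levels. At M06-2X/def2-TZVP this step's reaction energy is -27.5 kcal/mol; at ωB97M-V/def2-TZVP it is -28.5 kcal/mol: the reaction energy shifts by -1.0 kcal/mol. For this class (54 counted steps), the shift has its median at -0.7 kcal/mol; -1.0 kcal/mol to -0.2 kcal/mol holds eight of ten; this step, one of those counted, lies at the lower end of that span. For a further step in this class, the reaction energy at ωB97M-V/def2-TZVP is estimated as the one at M06-2X/def2-TZVP less 0.7 kcal/mol, with a margin of 0.5 kcal/mol, as far as that span reaches from the median; such a margin covers the move from one level to the other and says nothing of the error left at the second. Worked on this step, -27.5 kcal/mol less 0.7 kcal/mol makes -28.2 kcal/mol, where ωB97M-V/def2-TZVP gives -28.5 kcal/mol; the difference, 0.3 kcal/mol, is inside the margin.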